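`CCc1cccc[c:4]1-[c:8]1[n:3][o:2][c:6](=O)[o:1]1`

The aryl carbon C4 carries a five-membered dioxazolone ring through its carbon C8, and the ring carbon adjacent to C4 carries an ethyl group. The five-membered ring runs C8, N3, O2, C6, O1 and back to C8. C8 thus has the aryl group, the ring nitrogen and one ring oxygen as neighbours, while C6 stands between the two ring oxygens and bears a carbonyl oxygen. The step is drawn as `CCc1cccc[c:4]1-[c:8]1[n:3][o:2][c:6](=O)[o:1]1>>CCc1cccc[c:4]1[N:3]=[C:8]=[O:1].O=[C:6]=[O:2]`.

The step drawn here, read from left to right, is a loss of carbon dioxide from a dioxazolone to an isocyanate (the Lossen type).

Reading the two sides against each other, three bonds break: C4-C8, N3-O2 and C6-O1. One new bond, C4-N3, forms. The aryl group thus ends on the nitrogen that began in the ring. C8-O1 rises to a double bond, as does O2-C6. The atoms C8, N3 and O1 stay with the aryl group in the isocyanate `CCc1ccccc1N=C=O`, and C6 leaves with O2 and the carbonyl oxygen as carbon dioxide, `O=C=O`.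

The saddle point and the minima on both sides were optimised at B3LYP-D3(BJ)/def2-SVP. The levels B3LYP/6-31G(d) and M06-2X/6-31G(d) are single points on those geometries. How high is the barrier for this reorganisation at each of the three levels? What energy separates the two sides of the step? And how far does each single point stand from the geometry's own level?

Unless something else is named, an energy here is an electronic energy at B3LYP-D3(BJ)/def2-SVP in the gas phase, and a barrier is counted from the reactant at its lowest located minimum. For the geometry's own level, the calculation finds a barrier of 38.9 kcal/mol in electronic energy above the reactant at its lowest located minimum at B3LYP-D3(BJ)/def2-SVP in the gas phase. The first single point returns a barrier of 38.3 kcal/mol in electronic energy above the reactant at its lowest located minimum at B3LYP/6-31G(d)//B3LYP-D3(BJ)/def2-SVP in the gas phase. The second single point yields a barrier of 49.9 kcal/mol in electronic energy above the reactant at its lowest located minimum at M06-2X/6-31G(d)//B3LYP-D3(BJ)/def2-SVP in the gas phase.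

Now the energy of the whole step, from the dioxazolone to the isocyanate and carbon dioxide. The geometry's own level supplies a reaction energy in electronic energy between the separate, relaxed molecules of the two sides at B3LYP-D3(BJ)/def2-SVP in the gas phase that comes to -42.1 kcal/mol. The first single point has a reaction energy in electronic energy between the separate, relaxed molecules of the two sides at B3LYP/6-31G(d)//B3LYP-D3(BJ)/def2-SVP in the gas phase that comes to -40.9 kcal/mol. The second single point has a reaction energy in electronic energy between the separate, relaxed molecules of the two sides at M06-2X/6-31G(d)//B3LYP-D3(BJ)/def2-SVP in the gas phase that comes to -33.4 kcal/mol.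

The remaining question concerns the barrier of this one saddle point, taken level by level. Going from B3LYP-D3(BJ)/def2-SVP to B3LYP/6-31G(d)//B3LYP-D3(BJ)/def2-SVP, in electronic energy in the gas phase, moves the barrier, counted from the reactant at its lowest located minimum, by 0.6 kcal/mol, which counts as about the same. For the second single point, going from B3LYP-D3(BJ)/def2-SVP to M06-2X/6-31G(d)//B3LYP-D3(BJ)/def2-SVP, in electronic energy in the gas phase, raises the barrier, counted from the reactant at its lowest located minimum, by 11.0 kcal/mol. Outside that comparison, ωB97M-V/def2-TZVP, which benchmarks usually find more accurate, gives this step a barrier of 42.3 kcal/mol and a reaction energy of -39.3 kcal/mol on the same geometries.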